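The ring of atoms in which the bonds change, six of them at the saddle point, can be read straight off the reaction as drawn, `F[C:1]([CH:8]=[CH2:6])=[CH2:9].C[C:5]#[C:4]C#N>>C[C:5]1=[C:4](C#N)[CH2:9][C:1](F)=[CH:8][CH2:6]1`. The step drawn here, read from left to right, is a Diels-Alder reaction with an alkyne as the dienophile. Going round that ring, C9, C1, C8 and C6 come from `[CH2:6]=[CH:8][C:1](=[CH2:9])F`, and C5 and C4 come from `C[C:5]#[C:4]C#N`. C1 carries the fluorine, C4 carries the cyano group and C5 carries the methyl group. Two bonds form, C6-C5 and C9-C4. C6-C8 and C1-C9 drop to single bonds, C8-C1 rises to a double bond, and C5-C4 is drawn triple on the left and double on the right.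

Anyone planning this step has two plain questions. How high is the barrier? And how much does that number differ from one level of theory to another?

The saddle point and the minima on both sides were optimised at B3LYP-D3(BJ)/def2-SVP, and each other level here is a single point on those geometries. Energies are given in electronic energy at B3LYP-D3(BJ)/def2-SVP in the gas phase and a barrier is counted from the separated molecules, unless something else is named.

Take the shifts first. The first single point keeps the functional and changes the basis set. Set against B3LYP-D3(BJ)/def2-SVP, B3LYP-D3(BJ)/def2-TZVP//B3LYP-D3(BJ)/def2-SVP raises the barrier, counted from the separated molecules, by 2.0 kcal/mol; both barriers are in electronic energy in the gas phase. The next one has a different functional and a different basis set. Set against B3LYP-D3(BJ)/def2-SVP, M06-2X/6-31G(d)//B3LYP-D3(BJ)/def2-SVP raises the barrier, counted from the separated molecules, by 2.5 kcal/mol; both barriers are in electronic energy in the gas phase. The remaining two return to the basis set of the first single point, each with a functional of its own. Set against B3LYP-D3(BJ)/def2-SVP, PBE0-D3(BJ)/def2-TZVP//B3LYP-D3(BJ)/def2-SVP moves the barrier, counted from the separated molecules, by 0.3 kcal/mol: the two values count as about the same; both barriers are in electronic energy in the gas phase. The last of the four is this one: set against B3LYP-D3(BJ)/def2-SVP, ωB97M-V/def2-TZVP//B3LYP-D3(BJ)/def2-SVP raises the barrier, counted from the separated molecules, by 5.2 kcal/mol; both barriers are in electronic energy in the gas phase.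

Now the barriers themselves, in the same order, with the geometry's own level at the head. The barrier in electronic energy above the separated molecules in the gas phase, always with the saddle point and the minima on both sides as optimised at B3LYP-D3(BJ)/def2-SVP, comes to 19.4 kcal/mol at B3LYP-D3(BJ)/def2-SVP, 21.4 kcal/mol at B3LYP-D3(BJ)/def2-TZVP, 21.9 kcal/mol at M06-2X/6-31G(d), 19.1 kcal/mol at PBE0-D3(BJ)/def2-TZVP and 24.6 kcal/mol at ωB97M-V/def2-TZVP.

The other end of the path is the product, with its carbon ring of six atoms as drawn, carrying the methyl group, the cyano group and the fluorine. The calculation opens here with a -62.7 kcal/mol reaction energy in electronic energy between the separate, relaxed molecules of the two sides at B3LYP-D3(BJ)/def2-SVP in the gas phase. Next in the same order stands a -56.5 kcal/mol reaction energy in electronic energy between the separate, relaxed molecules of the two sides at B3LYP-D3(BJ)/def2-TZVP//B3LYP-D3(BJ)/def2-SVP in the gas phase. Then comes a -66.4 kcal/mol reaction energy in electronic energy between the separate, relaxed molecules of the two sides at M06-2X/6-31G(d)//B3LYP-D3(BJ)/def2-SVP in the gas phase. The fourth entry is a -68.1 kcal/mol reaction energy in electronic energy between the separate, relaxed molecules of the two sides at PBE0-D3(BJ)/def2-TZVP//B3LYP-D3(BJ)/def2-SVP in the gas phase. The series closes with a -63.9 kcal/mol reaction energy in electronic energy between the separate, relaxed molecules of the two sides at ωB97M-V/def2-TZVP//B3LYP-D3(BJ)/def2-SVP in the gas phase.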